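We begin with the groups on the reacting atoms, and here is the drawing: `FC(F)(F)c1ccc([C:6](=[S:2])[O:1][c:5]2ccccc2)cc1>>FC(F)(F)c1ccc([C:6]([S:2][c:5]2ccccc2)=[O:1])cc1`. On the left, C6 is a thiocarbonyl carbon: it carries S2 by a double bond, O1 by a single bond, and a benzene ring with a trifluoromethyl group para to C6. O1 links C6 to C5, and C5 belongs to an unsubstituted phenyl ring. S2 has no other partner. On the right, that phenyl ring hangs on S2 through C5, and C6 carries O1 as a carbonyl oxygen. So C5-S2 is the new bond and C5-O1 breaks. O1-C6 rises to a double bond, and C6-S2 drops to a single bond. The ring with the trifluoromethyl group stays as drawn on both sides. The step drawn here, read from left to right, is a 1,3 shift of an aryl group from oxygen to sulfur in O-aryl thiono compounds.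

We have the saddle point of this step and the minima on both sides optimised at B3LYP-D3(BJ)/def2-SVP. The other two levels, B3LYP/6-31G(d) and ωB97X-D/def2-SVP, are single points on those geometries. How high is the barrier at each of them? And what does going from the geometry's own level to each of the others do to that barrier? One convention goes on the board here: unless the sentence names something else, read every energy as electronic energy at B3LYP-D3(BJ)/def2-SVP in the gas phase and every barrier as measured from the minimum at the reactant end of the path.

We take B3LYP/6-31G(d) to start with. Set against B3LYP-D3(BJ)/def2-SVP, B3LYP/6-31G(d)//B3LYP-D3(BJ)/def2-SVP moves the barrier, counted from the minimum at the reactant end of the path, by 0.6 kcal/mol: the two values count as about the same; both barriers are in electronic energy in the gas phase. The next line on the board belongs to ωB97X-D/def2-SVP. Set against B3LYP-D3(BJ)/def2-SVP, ωB97X-D/def2-SVP//B3LYP-D3(BJ)/def2-SVP raises the barrier, counted from the minimum at the reactant end of the path, by 4.4 kcal/mol; both barriers are in electronic energy in the gas phase.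

Only now do we write down the barriers themselves, in the same order, with the geometry's own level at the head of the list. The barrier in electronic energy above the minimum at the reactant end of the path in the gas phase, always with the saddle point and the minima on both sides as optimised at B3LYP-D3(BJ)/def2-SVP, comes to 42.3 kcal/mol at B3LYP-D3(BJ)/def2-SVP, 41.7 kcal/mol at B3LYP/6-31G(d) and 46.7 kcal/mol at ωB97X-D/def2-SVP.

Now the two ends of the path: how far apart in energy do the two minima stand at each level? We start again from the geometry's own level, where the calculation gives a reaction energy of -9.0 kcal/mol at B3LYP-D3(BJ)/def2-SVP in the gas phase, in electronic energy, between the minima at the two ends of the path. Next on the board we write a reaction energy of -8.6 kcal/mol at B3LYP/6-31G(d)//B3LYP-D3(BJ)/def2-SVP in the gas phase, in electronic energy, between the minima at the two ends of the path. The list closes with a reaction energy of -8.8 kcal/mol at ωB97X-D/def2-SVP//B3LYP-D3(BJ)/def2-SVP in the gas phase, in electronic energy, between the minima at the two ends of the path.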